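Study notes on one step, starting from the drawing: `COC(=O)[N:8]=[N+:4]=[N-:6].COCC[C:1]#[CH:7]>>COCC[c:1]1[n:6][n:4][n:8](C(=O)OC)[cH:7]1`. On the left, N8 carries the ester group and stands at one end of a chain of three nitrogens. N4 is the middle atom of that chain, and N6 at the far end bears no substituent. In the other molecule, C7 is the terminal alkyne carbon with its hydrogen. C1 is the internal alkyne carbon, and it carries the chain with the ether oxygen at its far end. Partner A is `COC(=O)[N:8]=[N+:4]=[N-:6]`, which bears N4, N6 and N8, and partner B is `[CH:7]#[C:1]CCOC`, which bears C1 and C7. Two bonds form, N8-C7 and N6-C1. The drawn product is a five-membered ring. The step drawn here, read from left to right, is a 1,3-dipolar cycloaddition of an azide to an alkyne.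

A convention for later: charges are IAO charges and bond orders are Wiberg bond orders in the IAO basis, at B3LYP-D3(BJ)/def2-SVP.

Now what the structures alone suggested to the forecaster. The forecaster reasoned that the ester group on N8 would pull electron density from the azide. It mistakenly reasoned that this would make N8 the natural acceptor end, which in an azide is the unsubstituted nitrogen, N6. The forecaster expected the open terminal carbon C7 to carry the larger donor coefficient of the alkyne. It reasoned that N6-C1 at the substituted carbon should lag a little. It thought that N8-C7 should be shorter and further along in bond order at the transition state. The forecaster reasoned that this pairing would ease the barrier somewhat, but that bending both linear partners toward the ring would still cost distortion.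

On to the saddle point, which has a single imaginary frequency of 349i cm-1. The optimised structure there has N8-C7 at 2.19 Å and N6-C1 at 2.18 Å at the transition state. The forecast of 2.15 Å for N8-C7 proved 0.04 Å too short, which counts as a hit. At the N6 end, the forecast of 2.25 Å for N6-C1 proved 0.07 Å too long, which counts as a hit. For scale, the path ends with N8-C7 measuring 1.37 Å at the product end of the path and N6-C1 measuring 1.38 Å.

How far has each forming bond come? In the calculation we get N8-C7 with a bond order of 0.27 at the transition state and N6-C1 with a bond order of 0.30. In terms of progress, N8-C7 stands at 22% of its change in bond order, and N6-C1 stands at 23% of its change in bond order. The blind forecast that N8-C7 would be further along than N6-C1 at the transition state does not hold: N6-C1 and N8-C7 are about equally far along at the transition state. Two bonds of the old framework stand at N4-N6 with a bond order of 2.17 at the transition state and C7-C1 with a bond order of 2.53. Where on the path does this point lie? The transition state is early, and the path has a single stage.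

Now the energies, with the convention first: energies are given in electronic energy at ωB97M-V/def2-TZVP//B3LYP-D3(BJ)/def2-SVP in the gas phase and a barrier is counted from the separated molecules, unless something else is named. How high is the step? The calculation gives a 23.7 kcal/mol barrier at ωB97M-V/def2-TZVP//B3LYP-D3(BJ)/def2-SVP in the gas phase, in electronic energy, above the separated molecules. On the height, the blind forecast of 23.0 kcal/mol for the barrier in electronic energy above the separated molecules at ωB97M-V/def2-TZVP//B3LYP-D3(BJ)/def2-SVP in the gas phase proved 0.7 kcal/mol too low, which counts as a hit.

What does it cost to bend each partner into shape? Here the electronic distortion energy of partner A at B3LYP-D3(BJ)/def2-SVP in the gas phase, 21.7 kcal/mol, is larger than that of partner B, 8.4 kcal/mol. Against that cost stands an electronic interaction energy of -13.5 kcal/mol between the two distorted partners at the transition state at B3LYP-D3(BJ)/def2-SVP in the gas phase. The 21.7 kcal/mol of electronic energy to distort partner A, the 8.4 kcal/mol of electronic energy to distort partner B and the electronic interaction energy of -13.5 kcal/mol between them add up to the barrier of 16.6 kcal/mol in electronic energy above the separated molecules at B3LYP-D3(BJ)/def2-SVP in the gas phase.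

Where does the step end? It closes with a -68.1 kcal/mol reaction energy at ωB97M-V/def2-TZVP//B3LYP-D3(BJ)/def2-SVP in the gas phase, in electronic energy, between the separate, relaxed molecules of the two sides.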